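At the reactant end two molecules lie side by side: `C[C:6](O)=[O:7]` and `O=[CH:1][NH2:2]`. In the acid, C6 carries a methyl group, a hydroxyl group and the doubly bonded O7. In the amide, C1 holds H1 and is bonded to N2, which holds H2 among its hydrogens.

The products are `C[CH:6](O)[OH:7]` and `O=[C:1]=[NH:2]`. Reading one side against the other gives the list of changes. C6-H1 forms and O7-H2 forms. C1-H1 breaks and N2-H2 breaks. C6-O7 drops to a single bond, and N2-C1 rises to a double bond. Two hydrogens leave the amide and both arrive on the carbonyl group of the acid.

The reacting atoms are C1, H1, C6, O7, H2 and N2, and at the transition state they form a ring of six atoms. What is open? Does the path pass through an intermediate stage? Where on it does the transition state lie? How high is it? And how do the two bonds to H2 stand against each other at the top?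

The course of the path comes before its details, and the calculation finds that the path runs in one stage.

To follow the bonds a measure is needed: the bond orders are of Wiberg's kind, in the IAO basis. For the energies a convention is needed as well: what follows is electronic energy at B3LYP-D3(BJ)/def2-SVP in the gas phase wherever nothing else is named, with each barrier counted from the complex of the two partners.

Where is the top of the path? By the calculation, the transition state lies at 42% of the stretch of the path in which the bonds change. There both hydrogens are worth looking at, each between the atom it leaves and the atom it goes to; the calculation places them as follows: 42% into the stretch of the path in which the bonds change, the electronic energy at B3LYP-D3(BJ)/def2-SVP in the gas phase stands at 51.0 kcal/mol above the complex of the two partners; C6-H1 is 1.34 Å long (bond order 0.48), O7-H2 is 1.12 Å long (0.51), C1-H1 is 1.37 Å long (0.42), N2-H2 is 1.37 Å long (0.37).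

How is this position to be judged against the bond changes as a whole? The calculation finds that judged by how far the bond changes have come, the transition state is central.

H2 travels from nitrogen to oxygen. How does the loss on one side compare with the arrival on the other? In the computed bond orders, N2-H2 and O7-H2 are about equally far along at the transition state.

How high is the pass? The climb comes out as a barrier of 51.0 kcal/mol in electronic energy above the complex of the two partners at B3LYP-D3(BJ)/def2-SVP in the gas phase. On the same geometries the calculation also gives a barrier of 57.4 kcal/mol in electronic energy above the complex of the two partners at ωB97M-V/def2-TZVP//B3LYP-D3(BJ)/def2-SVP in the gas phase.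

What remains is the product end. The things to look at there are the two new bonds to H1 and H2 on the diol, and what is left of the old contacts to C1 and N2. Close to the end of the changes the calculation gives this state: 98% into the stretch of the path in which the bonds change, the electronic energy at B3LYP-D3(BJ)/def2-SVP in the gas phase stands at 35.4 kcal/mol above the complex of the two partners; C6-H1 is 1.10 Å long (bond order 0.88), O7-H2 is 0.97 Å long (0.77), C1-H1 is 1.88 Å long (0.05), N2-H2 is 1.76 Å long (0.10).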